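The question: what does the transition state of the step `C[C:6]1=[C:4](c2ccco2)[CH2:8]O[CH2:7]1>>C[c:6]1[c:4](-c2ccco2)[cH:8]o[cH:7]1.[H][H]` look like, and how high is its barrier?

The forecaster could see the structures and the bonds that change, and it could see no number from the calculation. The reactant has a five-membered ring in which the ring oxygen links C7 and C8, and C6 and C4 share the double bond. The methyl group stands on C6 and the furyl group on C4. C7 carries H7 and C8 carries H8. As drawn, H8-H7 forms while H8-C8 and C7-H7 break, and the ring of the product has five members as well. As drawn, from left to right, this step is a loss of dihydrogen from a five-membered ring (a 1,4-elimination across the ring).

The forecaster reasoned that both hydrogens would leave in one concerted event and that the ring would become fully conjugated. It argued that the transition state would have to pay for stretching H8-C8 and C7-H7 while H8-H7 was only partly formed. It reasoned that the two hydrogens would start out with poor overlap across the ring. The forecaster thought that the methyl and furyl groups would help the step slightly, and that the ring oxygen would weaken the two bonds to hydrogen a little. On this reasoning the forecaster guessed a figure for the barrier. The forecaster reasoned that the hydrogens would have to be well on their way to each other before the ring felt any gain, so the transition state should be balanced. It expected H8-C8 to be clearly stretched and H8-H7 to be somewhat longer than in free dihydrogen, and it guessed a figure for each. The forecaster judged the transition state central.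

Now the energy of the climb. The level is ωB97X-D/def2-TZVP//B3LYP-D3(BJ)/def2-SVP in the gas phase and the energies are given in electronic energy, unless something else is named; a barrier is counted from the minimum at the reactant end of the path. Over the levels used, the barrier in electronic energy above the minimum at the reactant end of the path in the gas phase, always with the saddle point and the minima on both sides as optimised at B3LYP-D3(BJ)/def2-SVP, comes to 52.6 kcal/mol at B3LYP-D3(BJ)/def2-SVP, 57.0 kcal/mol at B3LYP/6-31G(d), 57.0 kcal/mol at ωB97X-D/6-311+G(d,p), 55.7 kcal/mol at ωB97X-D/def2-SVP and 56.9 kcal/mol at ωB97X-D/def2-TZVP. The blind forecast of 46.0 kcal/mol for the barrier in electronic energy above the minimum at the reactant end of the path at ωB97X-D/def2-TZVP//B3LYP-D3(BJ)/def2-SVP in the gas phase was 10.9 kcal/mol too low. Two of the continuum treatments serve as a check on the medium. For acetonitrile, going from the gas phase to the SMD (solvation model based on density) continuum model of acetonitrile at B3LYP-D3(BJ)/def2-SVP, in electronic energy, moves the barrier, counted from the reactant at its lowest located minimum, by 0.1 kcal/mol, which counts as about the same. For toluene, going from the gas phase to the SMD (solvation model based on density) continuum model of toluene at B3LYP-D3(BJ)/def2-SVP, in electronic energy, moves the barrier, counted from the reactant at its lowest located minimum, by 0.3 kcal/mol, which counts as about the same. The step as a whole comes with a reaction energy of 17.1 kcal/mol in electronic energy between the minima at the two ends of the path at ωB97X-D/def2-TZVP//B3LYP-D3(BJ)/def2-SVP in the gas phase.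

Next comes the geometry, beginning with the bond that forms. The product end of the path has H8-H7 measuring 0.76 Å at the product end of the path, and the transition state has H8-H7 measuring 1.05 Å at the transition state. The forecast of 1.05 Å for H8-H7 was exactly right, which counts as a hit. Turning to the bonds that break, the reactant end has H8-C8 measuring 1.11 Å at the reactant end of the path and the transition state has H8-C8 measuring 1.50 Å at the transition state. The forecast of 1.45 Å for H8-C8 was 0.05 Å too short, which counts as a hit. Across the ring oxygen, the reactant end has C7-H7 measuring 1.11 Å at the reactant end of the path and the transition state has C7-H7 measuring 1.53 Å at the transition state.

Bonding and charge are the next matter: charges are IAO charges and bond orders are Wiberg bond orders in the IAO basis, at B3LYP-D3(BJ)/def2-SVP. The three bonds that form or break show H8-H7 with a bond order of 0.43 at the transition state, H8-C8 with a bond order of 0.46 and C7-H7 with a bond order of 0.44. The bond order of H8-C8 at the transition state, 0.46, and that of C7-H7, 0.44, are about the same. Inside the ring, the transition state has C8-C4 with a bond order of 1.20 at the transition state, C6-C7 with a bond order of 1.24 and C4-C6 with a bond order of 1.48. One leaving hydrogen goes from 0.12 e on H8 at the reactant end of the path to 0.00 e on H8 at the transition state. The other goes from 0.12 e on H7 at the reactant end of the path to -0.01 e on H7 at the transition state.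

What remains is the shape of the path and the place of the transition state on it. The path runs in one stage, and along the path C7-H7 and H8-C8 change together. H8-H7 has made 43% of its change in bond order at the transition state, H8-C8 has made 50% of its change in bond order and C7-H7 has made 52% of its change in bond order. C7-H7 and H8-C8 are about equally far along at the transition state. On average the three forming and breaking bonds stand at 49% of their change in bond order at the transition state. The blind forecast that the transition state would be central holds: the transition state is central.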